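The bonds to make and break in `C=[C:5]([OH:2])[NH:9][C:6](=C)O>>C=[C:6](O)[OH:2].C=[C:5]=[NH:9]` carry the labels C5, C6, O2 and N9. The bonds that change in this step: a carbon-oxygen bond forms, a carbon-nitrogen bond breaks, a carbon-oxygen bond breaks and a carbon-nitrogen single bond becomes a double bond; the members of its class, steps that start from one molecule, drawn from two public data sets and recomputed here, share this pattern. The class takes in which changing bonds share an atom and leaves out all else in a structure; in size the members go up to 10 non-hydrogen atoms.

The reactant is one open chain, a secondary amine whose nitrogen N9 bears one hydrogen and links two alike fragments through C5 and C6. Each of those two carbons is an enol carbon: it carries a hydroxyl group and a double bond to a methylene end. The reactant and both products are drawn without formal charges and without a ring. The oxygen O2, with its hydrogen, is bonded to C5 and stands three bonds away from C6 along the chain through N9. In this step C6-O2 forms, C5-O2 breaks, N9-C6 breaks and N9-C5 rises to a double bond. At the saddle point the reacting atoms C5, N9, C6 and O2 form a ring of four atoms. One molecule becomes two. One product is an ethene with two hydroxyl groups on C6, one of them the newly attached O2. The other is a ketenimine: C5 now has double bonds to its methylene end and to N9, and N9 bears a hydrogen and C5 alone.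

In this class one molecule passes through the saddle point; level, geometries and harmonic frequencies: B3LYP-D3(BJ)/def2-SVP; an ideal gas, 298.15 K, 1 atm; barriers count from the minimum at the reactant end of the path. To reach a free energy of activation the electronic barrier is corrected for zero-point energy, for thermal enthalpy and, through minus the temperature times its change, for entropy. This step's barrier is 87.5 kcal/mol in electronic energy and 85.2 kcal/mol in free energy: a correction of -2.3 kcal/mol. In the 134 steps counted for this class the median correction is -2.9 kcal/mol, four in five from -4.4 kcal/mol to -1.5 kcal/mol; this step's correction lies inside that range. On a further step of the class take 2.9 kcal/mol off the electronic barrier and keep a margin of 1.5 kcal/mol: that held in at least four of five counted steps. Applied here the rule yields 84.6 kcal/mol, the calculation 85.2 kcal/mol; that leaves 0.6 kcal/mol, which is inside the margin.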